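Start with the groups on the reacting atoms. The molecule `C[N-:5][N+:8]#[C:7]C(F)(F)F` has a methyl group on N5 and a trifluoromethyl group on C7. Its partner is one of two alkenes, `C/[CH:2]=[CH:4]\OC(F)(F)F` or `C/[CH:2]=[CH:4]\C=O`. Each alkene has a double bond C4-C2 with a methyl group on C2. The two differ on C4, which bears a trifluoromethoxy group in one and a formyl group in the other. The reaction as drawn for the trifluoromethoxy member is `C[N-:5][N+:8]#[C:7]C(F)(F)F.C/[CH:2]=[CH:4]\OC(F)(F)F>>C[N:5]1[N:8]=[C:7](C(F)(F)F)[C@@H:4](OC(F)(F)F)[C@H:2]1C`. Two bonds form, C7-C4 and N5-C2, and a ring of five atoms closes. The varied group sits directly on C4, an atom that gains a bond.

What should that change do to the barrier? The forecaster reasoned that the formyl group would be conjugated with the alkene and would lower its empty orbital. It expected the carbonyl oxygen to take up negative charge developing at C4. The forecaster thought that the trifluoromethoxy group would neither raise the occupied orbital of the alkene appreciably nor stabilise charge at C4 by delocalisation. The forecaster concluded that the formyl member should have the lower barrier, and it guessed a size for the gap.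

The setting, unless another is named: electronic energy, ωB97M-V/def2-TZVP//B3LYP-D3(BJ)/def2-SVP, the gas phase, with a barrier measured from the separated molecules. On the order of the two members, the blind forecast that the formyl member would have the lower barrier holds: the barrier in electronic energy above the separated molecules at ωB97M-V/def2-TZVP//B3LYP-D3(BJ)/def2-SVP in the gas phase for the formyl member, 5.0 kcal/mol, is lower than that for the trifluoromethoxy member, 9.7 kcal/mol. The blind forecast of 4.0 kcal/mol for the gap by which the formyl member would lie below the other, both barriers taken in electronic energy above the separated molecules at ωB97M-V/def2-TZVP//B3LYP-D3(BJ)/def2-SVP in the gas phase, came out 0.7 kcal/mol too small, which counts as a hit. Side by side, the barrier in electronic energy above the separated molecules at ωB97M-V/def2-TZVP//B3LYP-D3(BJ)/def2-SVP in the gas phase of the trifluoromethoxy member lies 4.7 kcal/mol above that of the formyl member.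

How long is each forming bond at the transition state? The group stands on C4. The bond to ask about next is C7-C4. C7-C4 at the transition state of the formyl member, 2.43 Å, is longer than that bond at the transition state of the trifluoromethoxy member, 2.29 Å. At the other end of the alkene stands N5-C2, and N5-C2 at the transition state of the formyl member, 2.29 Å, is shorter than that bond at the transition state of the trifluoromethoxy member, 2.43 Å.

Bond orders are Wiberg bond orders in the IAO basis, at B3LYP-D3(BJ)/def2-SVP. How far has each bond come? At the transition state of the formyl member, N5-C2 and C7-C4 are about equally far along. C7-C4 and N5-C2 are about equally far along at the transition state of the trifluoromethoxy member. Between the members, the two members are about the same in the share of its change in bond order that C7-C4 has made and the share of its change in bond order that N5-C2 has made, all at the transition state. On the position along the path, the transition state is early in both members.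

Where does the step end? The reaction energy in electronic energy between the separate, relaxed molecules of the two sides at ωB97M-V/def2-TZVP//B3LYP-D3(BJ)/def2-SVP in the gas phase for the formyl member, -72.1 kcal/mol, and that for the trifluoromethoxy member, -72.8 kcal/mol, are about the same.

And the C7-C4 distance at the transition state, does it go along with the barrier in this pair?

In this pair the lower barrier in electronic energy above the separated molecules at ωB97M-V/def2-TZVP//B3LYP-D3(BJ)/def2-SVP in the gas phase goes with the longer C7-C4 distance at the transition state.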